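`Fc1ccc2c(c1)[C:6](=[O:1])CCS2.[FeH2:7]<-1<-2(<-[C-]#[O+])<-[NH:4](CC[P:5]1(c1ccccc1)c1ccccc1)CC[P]2(c1ccccc1)c1ccccc1`

Fe7 holds H7a, N4 and P5 on both sides of the step, and the ketone, a fluorinated thiochromanone, keeps its fused ring with the fluorine and the sulfur. The step in question reads as follows: `Fc1ccc2c(c1)[C:6](=[O:1])CCS2.[FeH2:7]<-1<-2(<-[C-]#[O+])<-[NH:4](CC[P:5]1(c1ccccc1)c1ccccc1)CC[P]2(c1ccccc1)c1ccccc1>>[FeH+:7]<-1<-2(<-[P:5](CC[NH:4]1CC[P]2(c1ccccc1)c1ccccc1)(c1ccccc1)c1ccccc1)<-[C-]#[O+].Fc1ccc2c(c1)[C@@H:6]([O-:1])CCS2`. The step is the shift of a hydride from a pincer complex of iron to a carbonyl group, as far as the ion pair. The ligands on Fe7 at the start include carbon monoxide and an amine pincer with two diphenylphosphino arms. OrbMol v2 (a neural network potential) produced the energies and structures. At the start the two molecules make up one complex. As the drawing has it, C6-H7b forms, and Fe7-H7b breaks. All three points were treated as singlets.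

The forecaster had the drawing, the kind of step, the method and a note on the starting form, but no number. The forecaster judged that the pincer and the second hydride made the centre electron-rich, and that H7b, sitting opposite the accepting carbon monoxide or the other hydride, was therefore quite hydridic. It reasoned that the ketone could approach from outside the coordination sphere, with O1 accepting a hydrogen bond from H4 as H7b moved to C6, and it took that hydrogen bond as the key stabiliser, guiding the carbonyl and holding the developing alkoxide charge. It judged that the ring fluorine made C6 somewhat more electrophilic, that conjugation with the aryl ring and donation from the sulfur offset this modestly, and that the phenyl groups on the phosphorus arms added some strain. It reasoned that separating charge cost energy in the gas phase, with nothing to screen the cation and the alkoxide, yet strong attraction and the hydrogen bond kept the pair tightly bound, and the new carbon–hydrogen bond paid back much of the cost of losing the carbonyl pi bond and the iron–hydrogen bond. It expected a moderately uphill step with a somewhat late saddle, lying only a little above the ion pair.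

The calculation gives the geometry first. At the transition state C6-H7b reads 1.57 Å, and Fe7-H7b comes to 1.67 Å at the saddle. O1···H4 measures 1.81 Å in the transition state, and N4-H4 is 1.03 Å in the transition structure. O1-C6 is 1.26 Å at the transition state, and at the saddle point Fe7-H7a comes to 1.53 Å. Fe7-P5 is 2.19 Å at the saddle, and Fe7-N4 is 2.07 Å in the transition state. At the end H4 is still on N4 and holds O1, and the two ions lie together as a pair. It is not drawn, but at the end H7b is still held by Fe7 as well. Bond lengths at the start and the end are left out, as too few were checked.

OrbMol v2 imitates ωB97M-V/def2-TZVPD; a small network trained at this level on similar steps corrected the electronic energies. Zero-point energy is left out of the electronic energies, and a hydrogen moves in this step. The scale is gas-phase electronic energy, from the starting minimum. The step has to cross a barrier that comes to 9.4 kcal/mol. Just one starting arrangement and conformer of the partners was followed. The end lies 5.3 kcal/mol above the start. This is one step of the cycle, from a complex taken as already formed.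

Each item of the forecast can now be judged against the calculation. The guess for the barrier, 13.0 kcal/mol, proved 3.6 kcal/mol too high. On end minus start the forecaster named 7.0 kcal/mol, which is 1.7 kcal/mol too high. On C6-H7b in the transition state the forecaster named 1.60 Å, which is 0.03 Å too long. The guess for Fe7-H7b at the saddle, 1.70 Å, proved 0.03 Å too long.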